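Start with the groups on the atoms that react. In `N#CC/[CH:4]=[S+:5]/[O-:8]`, C4 carries one hydrogen and a cyanomethyl group, which is a methylene with the cyano group at its far end, and C4 is double-bonded to S5. S5 carries O8, and as drawn the plus charge sits on S5 and the minus charge on O8. The cyanomethyl group and O8 are drawn trans across that double bond. The partner, `C[C:2]#[C:7]c1ccoc1`, has a triple bond between C2 and C7. C2 carries a methyl group. C7 carries a furan ring, attached through a ring carbon that has no bond to the furan oxygen. The atoms of the furan ring and the cyano group carry no labels, and their bonds stay as drawn from start to finish.

Two new bonds form in this reaction: C4-C2 forms between the hydrogen-bearing carbon and the methyl-bearing carbon, and O8-C7 forms between the oxygen and the furan-bearing carbon. In the same step, C4-S5 drops to a single bond and C2-C7 drops to a double bond. At the transition state the reacting atoms form a ring of five atoms.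

The product is `C[C:2]1=[C:7](c2ccoc2)[O:8][S:5][C@H:4]1CC#N`. Its ring of five atoms runs C2, C7, O8, S5, C4 and back to C2, with oxygen and sulfur side by side, and the drawn charges are gone. The methyl group stays on C2 and the furan ring stays on C7, so both sit on the ring double bond. C4 keeps its hydrogen and its cyanomethyl group, and it is drawn as a stereocentre, bonded to S5 and C2 within the ring.

For this reaction's class there is a card, counted over 39 reactions that we computed ourselves; as drawn, each is a 1,3-dipolar cycloaddition of a sulfine (a thiocarbonyl oxide) to an alkyne, and each has a path that joins its two ends; all of them pair a thiocarbonyl S-oxide with an internal alkyne, and vary in the group trans to the oxygen on the thiocarbonyl S-oxide's hydrogen-bearing carbon and in the group on the triple bond across from the methyl group. Energies are electronic energies at ωB97M-V/def2-TZVP//B3LYP-D3(BJ)/def2-SVP in the gas phase; a barrier counts from the separated molecules. The card's barriers have a median of 21.2 kcal/mol; eight of ten lie between 17.9 kcal/mol and 24.1 kcal/mol. As an estimate for a member left out, the median of the others has a mean absolute error of 2.0 kcal/mol; for 49% of the members it lies within two kcal/mol. The card's estimate for this reaction, made without it, comes to 21.2 kcal/mol. The calculation gives a barrier of 22.4 kcal/mol. That lies inside the span of the card's middle eight tenths. The estimate is 1.2 kcal/mol too low; this miss is smaller than the card's mean error, 2.0 kcal/mol. At the saddle point, for C4-C2 the card's middle eight tenths run from 2.16 Å to 2.31 Å, the card's estimate is 2.28 Å, the calculated length 2.19 Å; for O8-C7 the card's middle eight tenths run from 2.09 Å to 2.28 Å, the card's estimate is 2.20 Å, the calculated length 2.28 Å. The saddle point is early, judged by how far the bond changes have come.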